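Both reactions start from the same partner, `[CH2:9]=[N+:5](C)[N-:2]C(=O)OC`, in which N2 bears the methoxycarbonyl group and a formal negative charge, while N5 carries a methyl group, a formal positive charge and a double bond to the methylene end C9. With the first alkyne the reaction reads `COC(=O)[N-:2][N+:5](C)=[CH2:9].COC[C:6]#[CH:3]>>COC[C:6]1=[CH:3][CH2:9][N:5](C)[N:2]1C(=O)OC`. Two bonds form, C9-C3 and N2-C6, while C9-N5 drops to a single bond and C3-C6 goes from triple to double. The product `COC[C:6]1=[CH:3][CH2:9][N:5](C)[N:2]1C(=O)OC` holds a five-membered ring. In both alkynes C3 is the terminal carbon and carries a hydrogen, and C6 carries the group that varies. That group is methoxymethyl in `C#CCOC` and 3-pyridyl in `C#Cc1cccnc1`. The change therefore sits directly on an atom that gains a bond.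

The forecaster reasoned that the 3-pyridyl ring would conjugate with the alkyne and lower its empty orbital. It reasoned that the ring should also stabilise charge building at C6. The methoxymethyl group was thought to offer no conjugation at C6. The forecaster judged that alkyne a poor partner for the acyl-stabilised dipole. The forecaster expected the 3-pyridyl member to have the lower barrier by a gap typical of aryl against alkyl substitution.

For the energies, the setting, unless another is named: electronic energy, ωB97M-V/def2-TZVP//B3LYP-D3(BJ)/def2-SVP, the gas phase, with a barrier measured from the separated molecules. The blind forecast that the 3-pyridyl member would have the lower barrier does not hold: the barrier in electronic energy above the separated molecules at ωB97M-V/def2-TZVP//B3LYP-D3(BJ)/def2-SVP in the gas phase for the 3-pyridyl member, 6.1 kcal/mol, is higher than that for the methoxymethyl member, 4.7 kcal/mol. On the size of the gap, the blind forecast of 3.0 kcal/mol for the gap by which the 3-pyridyl member would lie below the other, both barriers taken in electronic energy above the separated molecules at ωB97M-V/def2-TZVP//B3LYP-D3(BJ)/def2-SVP in the gas phase, came out 4.4 kcal/mol too large. Read from one alkyne to the other, the barrier in electronic energy above the separated molecules at ωB97M-V/def2-TZVP//B3LYP-D3(BJ)/def2-SVP in the gas phase of the 3-pyridyl member lies 1.4 kcal/mol above that of the methoxymethyl member.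

For the transition states, the bond orders are of Wiberg's kind, in the IAO basis and the charges are IAO charges, at B3LYP-D3(BJ)/def2-SVP. The group stands on C6. The bond to ask about next is N2-C6. N2-C6 at the transition state of the methoxymethyl member, 2.38 Å, is shorter than that bond at the transition state of the 3-pyridyl member, 2.51 Å. The other new bond, C9-C3, joins the methylene end to the terminal carbon. C9-C3 at the transition state of the 3-pyridyl member, 2.16 Å, is shorter than that bond at the transition state of the methoxymethyl member, 2.21 Å. Setting the two new bonds side by side within one structure, C9-C3 is further along than N2-C6 at the transition state of the 3-pyridyl member. As for the position on the path, the transition state is early in both members. Turning to the terminal carbon, the charge on C3 at the transition state of the 3-pyridyl member, -0.24 e, is more positive than that at the transition state of the methoxymethyl member, -0.27 e. Among the remaining reacting atoms, the two members are about the same in the charge on C9, the charge on N2 and the charge on C6, all at the transition state. At the end of the step, the reaction energy in electronic energy between the separate, relaxed molecules of the two sides at ωB97M-V/def2-TZVP//B3LYP-D3(BJ)/def2-SVP in the gas phase for the 3-pyridyl member, -65.8 kcal/mol, is higher than that for the methoxymethyl member, -68.4 kcal/mol. The barrier in electronic energy above the separated molecules at B3LYP-D3(BJ)/def2-SVP in the gas phase for the methoxymethyl member, -0.5 kcal/mol, and that for the 3-pyridyl member, -0.8 kcal/mol, are about the same. Which distance at the transition state goes along with the barrier in this pair?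

In this pair the lower barrier in electronic energy above the separated molecules at ωB97M-V/def2-TZVP//B3LYP-D3(BJ)/def2-SVP in the gas phase goes with the shorter N2-C6 distance at the transition state.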